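`CCC[C:3]1=[C:6](OC)[CH2:4][O:8][C:2](=O)[CH2:5]1`

A propyl group sits on C3 and a methoxy group on C6, the two ends of the ring double bond, in the reaction as drawn: `CCC[C:3]1=[C:6](OC)[CH2:4][O:8][C:2](=O)[CH2:5]1>>CCC[C:3]([C:6](OC)=[CH2:4])=[CH2:5].O=[C:2]=[O:8]`. As drawn, from left to right, this step is a retro-hetero-Diels-Alder loss of carbon dioxide from a 3,6-dihydro-2-pyranone to a diene. The reactant is a six-membered ring of five carbon atoms and one oxygen atom. Its sequence runs C3, C6, C4, O8, C2, C5 and back to C3. C6 is bonded to C4, a methylene group that carries the ring oxygen O8. O8 is bonded to C2, the carbonyl carbon of the ester group. C2 has single bonds to O8 and C5 and a double bond to a carbonyl oxygen outside the ring. C5, a second methylene group, links C2 to C3. Neither C3 nor C6 bears a hydrogen atom, and the propyl and methoxy groups keep their own bonds throughout. Two ring bonds break in this step, C5-C2 and C4-O8. These two bonds flank O8-C2, so C2, O8 and the carbonyl oxygen separate as one molecule. O8-C2 rises to a double bond, and C2 then bears two double bonds to oxygen. The four carbon atoms C5, C3, C6 and C4 remain as an open chain. C5-C3 rises to a double bond, C6-C4 rises to a double bond, and C3-C6 drops to a single bond. The new diene `[CH2:5]=[C:3](CCC)[C:6](=[CH2:4])OC` has C5 and C4 as terminal methylene groups, with the propyl group on C3 and the methoxy group on C6, and the second product is carbon dioxide, `O=C=O`. Both barriers count from the reactant at its lowest located minimum, at B3LYP-D3(BJ)/def2-SVP in the gas phase, with geometries and harmonic frequencies of that level; in this class one molecule passes through the saddle point. Zero-point energy is what a molecule's vibrations keep at absolute zero; a barrier takes in its change from starting point to saddle point. 36.3 kcal/mol in electronic energy, 34.4 kcal/mol with zero-point energy: a correction of -1.9 kcal/mol. In the 491 reactions counted for this class the median correction is -2.5 kcal/mol, four in five from -2.8 kcal/mol to -2.1 kcal/mol. Among these reactions a correction of -2.5 kcal/mol brought the electronic barrier to the one with zero-point energy, within a margin of 0.4 kcal/mol, in at least four cases in five. 36.3 kcal/mol less 2.5 kcal/mol leaves 33.8 kcal/mol; computed: 34.4 kcal/mol; the gap, 0.6 kcal/mol, lies outside the margin.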